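`C[Si](C)(C)[C:8]1=[C:7](C#N)[C@H:3]2O[C@@H:2]1[CH:6]=[CH:5]2>>C[Si](C)(C)[C:8]#[C:7]C#N.o1[cH:3][cH:5][cH:6][cH:2]1`

`COc1ccccc1[C:8]1=[C:7](C#N)[C@H:3]2O[C@@H:2]1[CH:6]=[CH:5]2>>COc1ccccc1[C:8]#[C:7]C#N.o1[cH:3][cH:5][cH:6][cH:2]1`

Taken from left to right as drawn, the one reaction is a retro-Diels-Alder loss of an alkyne from a 7-oxanorbornadiene to a furan and so is the other.

The trimethylsilyl member and the 2-methoxyphenyl member differ at one position: the group on C8 is trimethylsilyl in the one and 2-methoxyphenyl in the other. On the left-hand side of each reaction stands one bicyclic molecule, a six-membered carbon ring running through C2, C8, C7, C3, C5 and C6, with an oxygen atom bridging C2 and C3 and a cyano group on C7. On the right-hand side stand two molecules: an alkyne, made up of C8, C7 and their substituents, and furan, whose five-membered ring consists of the oxygen atom with C3, C5, C6 and C2.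

For both members the drawing changes in the same way. Two bonds break, C3-C7 and C2-C8, and no pair of atoms is newly joined. C8-C7 is a double bond on the left-hand side and a triple bond on the right-hand side. Written with alternating double bonds, the furan ring has C3-C5 and C6-C2 as double bonds, and C5-C6 drops to a single bond.

The changed group sits directly on C8 on each side, on an atom whose bonds change. On the left-hand side C8 bears it alongside C2 and C7, on the right-hand side alongside C7 alone. In the trimethylsilyl member the atom bonded to C8 is silicon. In the 2-methoxyphenyl member it is a carbon of the benzene ring, and the methoxy group stands on the neighbouring ring carbon, away from the atoms whose bonds change.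

Reactants and products keep the structures optimised at B3LYP-D3(BJ)/def2-SVP, at whichever level their energy is computed; one definition serves both members: right-hand side less left-hand side, taken between the separate, relaxed molecules of the two sides; which member has the lower, that is the more negative, reaction energy is said only for differences above 1.0 kcal/mol; what is compared throughout is the electronic reaction energy in the gas phase.

The trimethylsilyl member has a reaction energy of -3.0 kcal/mol at B3LYP/def2-SVP, the 2-methoxyphenyl member one of 3.7 kcal/mol: the trimethylsilyl member is lower in reaction energy by 6.7 kcal/mol.

Taken at B3LYP-D3(BJ)/def2-SVP, the reaction energy is 7.2 kcal/mol in the trimethylsilyl member's case and 13.8 kcal/mol in the 2-methoxyphenyl member's: the trimethylsilyl member is lower in reaction energy by 6.6 kcal/mol.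

Run the 2-methoxyphenyl member's reaction forwards and the trimethylsilyl member's backwards, on paper: the energy of that exchange is the 2-methoxyphenyl member's reaction energy less the trimethylsilyl member's.

Putting B3LYP-D3(BJ)/def2-SVP in place of B3LYP/def2-SVP shifts the trimethylsilyl member's reaction energy by +10.2 kcal/mol and the 2-methoxyphenyl member's by +10.1 kcal/mol; with its sign, the difference is +6.7 kcal/mol before and +6.6 kcal/mol after the change, 0.1 kcal/mol apart.

For this class the count runs over 202 pairs, which draw on 157 reactions: this change of level shifts a reaction energy by 7.0 kcal/mol and the difference within a pair by 0.3 kcal/mol, median sizes; in eight pairs out of ten the difference changes by at most 0.9 kcal/mol; 103 pairs can be ranked at B3LYP/def2-SVP, and at B3LYP-D3(BJ)/def2-SVP the ranking is unchanged in 98, reversed in none and lost, as too close, in 5; this pair is part of that count.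

For one more pair from the class, the difference at B3LYP/def2-SVP serves as the estimate at B3LYP-D3(BJ)/def2-SVP, to within 0.9 kcal/mol eight times out of ten; the lower member stays the lower in 98 of 103 pairs that can be ranked; single reaction energies are shifted at least twice as much, 7.0 kcal/mol against 0.3 kcal/mol in the median; agreement between the two settings is counted; the accuracy of either level is a separate matter.

The rule, applied to this pair, misses by 0.1 kcal/mol, within the 0.9 kcal/mol allowed; the ranking is the same both times: the trimethylsilyl member lies lower at B3LYP/def2-SVP and at B3LYP-D3(BJ)/def2-SVP.

How often such an estimate holds was counted on some computed cases of the class; for further cases it may hold less often.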